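`FC(F)(F)C1(C(F)(F)F)C[C:1](=[O+:4][O-:9])C1`

The bonds to be made and changed are C1-O9 and C1-O4, in `FC(F)(F)C1(C(F)(F)F)C[C:1](=[O+:4][O-:9])C1>>FC(F)(F)C1(C(F)(F)F)C[C:1]2(C1)[O:9][O:4]2`. The step drawn here, read from left to right, is a closure of a carbonyl oxide to a dioxirane. The reactant is built on a four-membered carbon ring. C1 is one corner of that ring, and its two ring neighbours are methylene carbons. The ring carbon across from C1 carries two trifluoromethyl groups. Outside the ring, C1 is double-bonded to O4, which bears a positive formal charge. O4 is joined in turn to O9, a terminal oxygen with a negative formal charge and no other partner. The reactant is neutral overall. The new bond C1-O9 forms between that terminal oxygen and the ring carbon, and C1-O4 drops to a single bond. The product is a spiro compound: a new three-membered ring of C1, O4 and O9 shares C1 with the carbon ring, C1 now bears both oxygens, each oxygen has two single bonds, and both formal charges are gone. The geometries come from B3LYP-D3(BJ)/def2-SVP; the barriers, electronic energies in the gas phase, count from the reactant at its lowest located minimum. 19.7 kcal/mol at B3LYP/def2-SVP, 19.6 kcal/mol at B3LYP-D3(BJ)/def2-SVP: this step's barrier moves by -0.1 kcal/mol between the two. That move has a median of 0.0 kcal/mol in its class (32 steps computed alike) and runs from -0.9 kcal/mol to +0.3 kcal/mol in eight of ten: this step lies inside that span. The class's median move, 0.0 kcal/mol, is slight, and the allowance is what counts; the class's median added to the barrier at B3LYP/def2-SVP estimates the barrier at B3LYP-D3(BJ)/def2-SVP for a next step computed alike, 0.9 kcal/mol being the allowance: eight of ten or more of the counted steps lay inside. Taken as it is, this step's barrier at B3LYP/def2-SVP misses the one at B3LYP-D3(BJ)/def2-SVP by 0.1 kcal/mol; once the median is added the distance is 0.1 kcal/mol (the sum: 19.7 kcal/mol): within the allowance. The 32 steps counted do not include this step.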